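`Cl[C:3]1=[CH:7]C[CH:1]=[CH:6]1.O=[N+]([O-])[CH:8]=[CH2:5]`

What does swapping the nitro group on C8 for a formyl group do to this cycloaddition?

Start with the drawn structures. The diene is `Cl[C:3]1=[CH:7]C[CH:1]=[CH:6]1`, a five-membered ring with a chlorine on C3, and C7 and C1 are the two ends of its diene unit. The partner is `[CH2:5]=[CH:8][N+](=O)[O-]` in the nitro member and `[CH2:5]=[CH:8]C=O` in the formyl member. In both, C5 is the methylene end and C8 carries the group. The new bonds are C7-C5 and C1-C8, so the group that changes sits directly on an atom that gains a bond. Nothing else differs between the two reactions.

From these structures alone, one would expect the strength of the group on C8 as an acceptor to settle the comparison. The forecaster expected the chlorine on C3 to act alike in both members. The forecaster reasoned that a nitro group should pull electron density out of the double bond more strongly than a formyl group. It reasoned that charge transfer from the diene would then stabilize the transition state more in the nitro member. The forecaster expected the nitro member to have the lower barrier, and it guessed a definite size for the gap.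

The level is ωB97M-V/def2-TZVP//B3LYP-D3(BJ)/def2-SVP in the gas phase and the energies are given in electronic energy, unless something else is named; a barrier is counted from the separated molecules. The blind forecast that the nitro member would have the lower barrier holds: the barrier in electronic energy above the separated molecules at ωB97M-V/def2-TZVP//B3LYP-D3(BJ)/def2-SVP in the gas phase for the formyl member, 12.2 kcal/mol, is higher than that for the nitro member, 10.0 kcal/mol. On the size of the gap, the blind forecast of 3.0 kcal/mol for the gap by which the nitro member would lie below the other, both barriers taken in electronic energy above the separated molecules at ωB97M-V/def2-TZVP//B3LYP-D3(BJ)/def2-SVP in the gas phase, came out 0.8 kcal/mol too large, which counts as a hit. In the calculation, the barrier in electronic energy above the separated molecules at ωB97M-V/def2-TZVP//B3LYP-D3(BJ)/def2-SVP in the gas phase of the formyl member lies 2.2 kcal/mol above that of the nitro member.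

Now look inside each transition state. Each has a ring of six reacting atoms, both paths are endo, and the formyl member is s-cis. By bond order is meant the Wiberg bond order in the IAO basis, at B3LYP-D3(BJ)/def2-SVP. For the place on the path, the transition state is early in both members. On the progress of the forming bonds, the two members are about the same in the mean share of their change in bond order that the two forming bonds have made, the share of its change in bond order that C7-C5 has made and the share of its change in bond order that C1-C8 has made, all at the transition state.

Take C1-C8, the bond at the carbon that bears the group. At the transition state of the nitro member, C1-C8 is less advanced than C7-C5. At the transition state of the formyl member, C7-C5 is further along than C1-C8.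

How evenly do the two bonds change? The synchronicity at the transition state of the nitro member, 0.70, is larger than that at the transition state of the formyl member, 0.60.

And where does the step end? The reaction energy in electronic energy between the separate, relaxed molecules of the two sides at ωB97M-V/def2-TZVP//B3LYP-D3(BJ)/def2-SVP in the gas phase for the formyl member, -29.3 kcal/mol, is higher than that for the nitro member, -34.4 kcal/mol.

One last comparison goes back to the barriers: the barrier in electronic energy above the separated molecules at B3LYP-D3(BJ)/def2-SVP in the gas phase for the nitro member, 3.5 kcal/mol, is lower than that for the formyl member, 5.7 kcal/mol.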